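`C[C:5]1(C)[O:9][CH:3]=[C:6]1C(=O)C(F)(F)F>>C[C:5](C)=[C:6](C(=O)C(F)(F)F)[CH:3]=[O:9]` is the trifluoroacetyl member, and `C[Si](C)(C)[C:6]1=[CH:3][O:9][C:5]1(C)C>>C[Si](C)(C)[C:6](=[C:5](C)C)[CH:3]=[O:9]` is the trimethylsilyl member. One class holds both reactions shown: taken from left to right as drawn, either one is a four-electron ring opening of a 2H-oxete.

The single change between the two structures is the group on C6: a trifluoroacetyl group in the trifluoroacetyl member, a trimethylsilyl group in the trimethylsilyl member. Each left-hand side is a four-membered ring of one oxygen and three carbons. The ring runs through O9, C3, C6 and C5; C3 carries one hydrogen and is drawn double-bonded to C6, and C5 carries two methyl groups. Each right-hand side is an open chain, with an aldehyde end at C3 and an alkene between C5 and C6. In both reactions, O9-C5 breaks, and the ring opens there. O9-C3 rises to a double bond. C6-C5 rises to a double bond. C3-C6 drops to a single bond. The changed group stands directly on C6 on both sides of each reaction, so it sits on an atom whose bonds change. C3 and C5 are the neighbours of C6, and one atom separates C6 from O9. The trifluoroacetyl group is joined to C6 through its carbonyl carbon, the trimethylsilyl group through its silicon.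

Right-hand side less left-hand side, taken between the reactant and the product, each at its lowest located minimum: that is either member's reaction energy; what is compared throughout is the electronic reaction energy in the gas phase; lower means more negative or less positive, and a lower member is named only where the two differ by more than 1.0 kcal/mol; the same structures, those optimised at B3LYP-D3(BJ)/def2-SVP, are used at both levels. At B3LYP-D3(BJ)/def2-SVP the trifluoroacetyl member shows a reaction energy of -13.3 kcal/mol, the trimethylsilyl member one of -17.3 kcal/mol: a difference of 4.0 kcal/mol, and the trimethylsilyl member lies lower. Taken at B3LYP-D3(BJ)/def2-TZVP, the reaction energy is -13.0 kcal/mol in the trifluoroacetyl member's case and -17.5 kcal/mol in the trimethylsilyl member's; the trimethylsilyl member's reaction energy is the lower of the two, by 4.5 kcal/mol. The difference, the trimethylsilyl member's reaction energy less the trifluoroacetyl member's, is itself a reaction energy: that of a formal exchange, the trimethylsilyl member's reaction run forwards and the trifluoroacetyl member's run backwards. The trifluoroacetyl member's reaction energy shifts by +0.3 kcal/mol between B3LYP-D3(BJ)/def2-SVP and B3LYP-D3(BJ)/def2-TZVP; the trimethylsilyl member's shifts by -0.2 kcal/mol; the difference reads -4.0 kcal/mol at B3LYP-D3(BJ)/def2-SVP and -4.5 kcal/mol at B3LYP-D3(BJ)/def2-TZVP and so changes by 0.5 kcal/mol. In this class, where 368 pairs of 264 reactions are counted, one reaction energy shifts by 0.9 kcal/mol and a pair's difference by 0.6 kcal/mol (median sizes); in eight pairs out of ten the difference changes by 1.2 kcal/mol at most; ranking is possible at B3LYP-D3(BJ)/def2-SVP for 303 pairs: at B3LYP-D3(BJ)/def2-TZVP the ranking comes out the same in 286, opposite in none, too close to call in 17; this pair is part of that count. Looking ahead to the next pair of this class, no correction is applied: the difference at B3LYP-D3(BJ)/def2-SVP is taken over at B3LYP-D3(BJ)/def2-TZVP, and eight times out of ten that misses by 1.2 kcal/mol or less; the lower member stays the lower in 286 of 303 pairs that can be ranked; for a single reaction energy the median shift is 0.9 kcal/mol, above the difference's 0.6 kcal/mol yet under two times that; whether either level is right in itself, these counts do not say. In this pair the difference changes by 0.5 kcal/mol, within the rule's 1.2 kcal/mol; the ranking is the same both times: the trimethylsilyl member lies lower at B3LYP-D3(BJ)/def2-SVP and at B3LYP-D3(BJ)/def2-TZVP.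

How often such an estimate holds was counted on some computed cases of the class; for further cases it may hold less often.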